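Question: follow the cycloaddition `FC(F)(F)[C:3]#[N+:9][O-:6].C[C:7]1=[CH:2]CCC1=O>>C[C@@:7]12C(=O)CC[C@@H:2]1[O:6][N:9]=[C:3]2C(F)(F)F` along its computed path and say where the transition state lies, what its barrier is, and where the two new bonds are at each point you stop at.

The bonds change within a ring of five atoms: C3, N9 and O6 from one reactant, C2 and C7 from the other. The three-atom partner is `FC(F)(F)[C:3]#[N+:9][O-:6]`. In it C3 carries the trifluoromethyl group and is drawn with a triple bond to N9, which holds a formal positive charge. O6, bonded to N9, holds the formal negative charge. The two-atom partner is `C[C:7]1=[CH:2]CCC1=O`, a five-membered cyclic ketone with a double bond inside the ring. C7 bears the methyl group and is joined to the carbonyl carbon. C2 carries one hydrogen and is joined to a methylene group.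

The product is `C[C@@:7]12C(=O)CC[C@@H:2]1[O:6][N:9]=[C:3]2C(F)(F)F`. Two bonds form: C3-C7 is a new bond, and O6-C2 is a new bond. C3-N9 drops to a double bond, and C7-C2 drops to a single bond. The new heterocycle shares the C7-C2 edge with the carbocycle, so the product is bicyclic. C7 becomes a carbon with four carbon neighbours, and C2 becomes the carbon that bears oxygen.

Three things are open. How wide are the two gaps where the bond changes start, and what is the energy there? Where on the path does the energy reach its top, and how high is that top? How does the path run as a whole?

Two conventions are needed for the walk. On energies, what follows is electronic energy at B3LYP-D3(BJ)/def2-SVP in the gas phase wherever nothing else is named, with each barrier counted from the complex of the two partners. On the electronic measures, charges are IAO charges and bond orders are Wiberg bond orders in the IAO basis.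

Start at the reactant end and look at the two gaps, carbon to carbon and oxygen to carbon. In the calculation, at 3% of the stretch of the path in which the bonds change the electronic energy at B3LYP-D3(BJ)/def2-SVP in the gas phase is 9.0 kcal/mol above the complex of the two partners, with C3-C7 at 2.55 Å (bond order 0.06), O6-C2 at 2.58 Å (0.06).

The next thing to look for is the top of the profile. As for its place, the transition state comes at 32% of the stretch of the path in which the bonds change, and judged by how far the bond changes have come, the transition state is early. Look again at the same two contacts: at 32% of the stretch of the path in which the bonds change the electronic energy at B3LYP-D3(BJ)/def2-SVP in the gas phase is 14.5 kcal/mol above the complex of the two partners, with C3-C7 at 2.23 Å (bond order 0.27), O6-C2 at 2.32 Å (0.23).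

How does each new bond go on from there? According to the computed bond orders, C3-C7 is half changed at 47% of the stretch of the path in which the bonds change. For the other contact, O6-C2 is half changed at 54% of that stretch. On the overall form of the profile, the path runs in one stage.

What remains is the height. The path's own top corresponds to a 14.5 kcal/mol barrier in electronic energy above the complex of the two partners at B3LYP-D3(BJ)/def2-SVP in the gas phase. A single-point energy on the same geometries yields a 17.4 kcal/mol barrier in electronic energy above the complex of the two partners at ωB97M-V/def2-TZVP//B3LYP-D3(BJ)/def2-SVP in the gas phase.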